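`c1csc([C:4]#[CH:6])c1.C[B:7](C)[Cl:8]`

Notes for later, one step to keep straight. The thienyl group sits on C4, the inner carbon of the alkyne, attached through the ring carbon next to sulfur, and C6, the outer alkyne carbon, carries one hydrogen. Two methyl groups sit on B7, and Cl8 is the third group on that boron. The whole step as drawn: `c1csc([C:4]#[CH:6])c1.C[B:7](C)[Cl:8]>>C[B:7](C)/[C:4](c1cccs1)=[CH:6]\[Cl:8]`. The step drawn here, read from left to right, is a haloboration of an alkyne, boron and the halogen adding to one side over four centres. The left side holds two molecules: a thiophene with a terminal alkyne on its ring, and chlorodimethylborane, a neutral boron compound with three bonds at B7. The right side holds one molecule, an alkene in which C4 bears B7 and the thienyl group, and C6 bears Cl8 and its hydrogen. Two bonds are new on that side, C4-B7 and C6-Cl8, and one is gone, B7-Cl8. C4-C6 is a triple bond on the left and a double bond on the right. B7 and Cl8 both come from the borane, and they end up on adjacent carbons, C4 and C6, of the former alkyne. No atom on either side carries a formal charge. The level is B3LYP-D3(BJ)/def2-SVP in the gas phase, for geometries and harmonic frequencies too; each reaction energy is the difference between the separate, relaxed molecules of the two sides: what the product side has, less what the reactant side has; the class is one in which two molecules become one. For this step the calculation gives a reaction energy of -13.7 kcal/mol in electronic energy and of -11.5 kcal/mol with zero-point energy: its correction is +2.2 kcal/mol. Zero-point energy is what vibrations hold even at absolute zero; one molecule made from two has more vibrations than the two had together. Class aside, over 22,029 computed steps in which two molecules become one, none larger than 28 non-hydrogen atoms, the corrections have their median at +4.5 kcal/mol; +3.4 kcal/mol to +5.6 kcal/mol holds four in five; a step of an unknown class can go by this: add 4.5 kcal/mol to its electronic reaction energy, give or take 1.1 kcal/mol. That margin comes from the classes counted, most of them cycloadditions, and holds less often outside them. For the 62 steps counted in this class alone the correction has a median of +2.7 kcal/mol and spans +2.4 kcal/mol to +3.1 kcal/mol in four cases of five; this step's own correction lies under that range. The reaction energy with zero-point energy of a further step of this class is estimated by its electronic reaction energy plus 2.7 kcal/mol, the margin being 0.4 kcal/mol, that range's farthest reach from its median; a margin here is on the correction alone, not on the reaction energy's own accuracy. For this step the count of molecules alone leads to -9.2 kcal/mol, the calculation to -11.5 kcal/mol: a gap of 2.3 kcal/mol, outside the count's margin of 1.1 kcal/mol. By the class's rule the estimate is -13.7 kcal/mol plus 2.7 kcal/mol, or -11.0 kcal/mol: a gap of 0.5 kcal/mol to the computed -11.5 kcal/mol, outside that rule's margin of 0.4 kcal/mol; the nearer estimate is the class's.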